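The question is how high the barrier of `O=[c:6]1[o:1][c:4](-c2cccc(Cl)c2)[n:3][n:2]1C1CC1>>O=[C:6]=[O:1].Clc1cccc([C:4]#[N+:3][N-:2]C2CC2)c1` stands, and how far that number differs from one level of theory to another.

The bonds to be broken are C4-O1 and N2-C6, and the drawing shows no new bond between atoms that were apart. Read off the reactant, the five-membered ring runs O1, C4, N3, N2, C6 and back to O1. C6 carries the exocyclic oxygen, C4 the chlorophenyl group and N2 the cyclopropyl group. Cutting C4-O1 and N2-C6 splits the ring into two fragments: C6 leaves with O1 and its exocyclic oxygen, and C4, N3 and N2 remain as an open chain. C6-O1 rises to a double bond, so the small fragment is carbon dioxide. The large fragment is drawn with a triple bond between C4 and N3, a positive charge on N3 and a negative charge on N2, and it keeps the chlorophenyl group on C4 and the cyclopropyl group on N2. One molecule thus gives two. The step drawn here, read from left to right, is a loss of carbon dioxide from a 1,3,4-oxadiazol-2(3H)-one to a nitrile imine.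

The saddle point of this step and the minima on both sides were optimised at B3LYP-D3(BJ)/def2-SVP in the gas phase, and each other level named below is a single point on those geometries. The setting, unless another is named: electronic energy, B3LYP-D3(BJ)/def2-SVP, the gas phase, with a barrier measured from the reactant at its lowest located minimum. Two questions are open. In which direction does each other level shift the barrier, and by how much? And what value does the barrier take at each level?

The level to start with is B3LYP/def2-SVP, which has the same basis set as the geometry's own level. Going from B3LYP-D3(BJ)/def2-SVP to B3LYP/def2-SVP//B3LYP-D3(BJ)/def2-SVP, in electronic energy in the gas phase, moves the barrier, counted from the reactant at its lowest located minimum, by 0.2 kcal/mol: the two values count as about the same. Next comes PBE0-D3(BJ)/def2-TZVP. Going from B3LYP-D3(BJ)/def2-SVP to PBE0-D3(BJ)/def2-TZVP//B3LYP-D3(BJ)/def2-SVP, in electronic energy in the gas phase, raises the barrier, counted from the reactant at its lowest located minimum, by 4.7 kcal/mol. Then comes ωB97X-D/def2-TZVP. Going from B3LYP-D3(BJ)/def2-SVP to ωB97X-D/def2-TZVP//B3LYP-D3(BJ)/def2-SVP, in electronic energy in the gas phase, raises the barrier, counted from the reactant at its lowest located minimum, by 5.4 kcal/mol.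

Now the barriers, level by level. With the saddle point and the minima on both sides kept as optimised at B3LYP-D3(BJ)/def2-SVP, the barrier in electronic energy above the reactant at its lowest located minimum in the gas phase comes to 55.7 kcal/mol at B3LYP-D3(BJ)/def2-SVP, 55.5 kcal/mol at B3LYP/def2-SVP, 56.7 kcal/mol at B3LYP-D3(BJ)/6-31G(d), 60.4 kcal/mol at PBE0-D3(BJ)/def2-TZVP and 61.1 kcal/mol at ωB97X-D/def2-TZVP.

The other quantity of this step is the energy between the two sides, one molecule on the left and two on the right. For the products against the reactant, the calculation arrives at a reaction energy that comes to 48.1 kcal/mol between the separate, relaxed molecules of the two sides, in electronic energy at B3LYP-D3(BJ)/def2-SVP in the gas phase. Next stands a reaction energy that comes to 43.0 kcal/mol between the separate, relaxed molecules of the two sides, in electronic energy at B3LYP/def2-SVP//B3LYP-D3(BJ)/def2-SVP in the gas phase. Then comes a reaction energy that comes to 48.4 kcal/mol between the separate, relaxed molecules of the two sides, in electronic energy at B3LYP-D3(BJ)/6-31G(d)//B3LYP-D3(BJ)/def2-SVP in the gas phase. The fourth value is a reaction energy that comes to 50.2 kcal/mol between the separate, relaxed molecules of the two sides, in electronic energy at PBE0-D3(BJ)/def2-TZVP//B3LYP-D3(BJ)/def2-SVP in the gas phase. The fifth is a reaction energy that comes to 47.5 kcal/mol between the separate, relaxed molecules of the two sides, in electronic energy at ωB97X-D/def2-TZVP//B3LYP-D3(BJ)/def2-SVP in the gas phase.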